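In `CC[N-:4]/[N+:1](C)=[N:6]/C.CO[C:7]#[CH:9]>>CC[N:4]1[N:1](C)[N:6](C)[CH:9]=[C:7]1OC`, the bonds N6-C9 and N4-C7 have to be made: what else changes between the two sides, atom by atom?

As drawn, from left to right, this step is a 1,3-dipolar cycloaddition of an azimine to an alkyne.

The left side holds two molecules. The azimine `CC[N-:4]/[N+:1](C)=[N:6]/C` is an open chain of three nitrogens: N4 at one end carries an ethyl group and a formal negative charge, N1 in the middle carries a methyl group and a formal positive charge, and N6 at the other end carries a methyl group and is double-bonded to N1. The alkyne `CO[C:7]#[CH:9]` has a methoxy group on C7 and a hydrogen on C9. The right side holds one molecule, `CC[N:4]1[N:1](C)[N:6](C)[CH:9]=[C:7]1OC`, a five-membered ring of N4, N1, N6, C9 and C7. N6-C9 forms between the methyl-bearing end of the nitrogen chain and the hydrogen-bearing carbon of the alkyne. N4-C7 forms between the ethyl-bearing end of the chain and the methoxy-bearing carbon, which places the ethyl and methoxy groups on neighbouring ring atoms. Nothing is broken outright. N6-N1 drops to a single bond. C9-C7 is drawn triple on the left and double on the right. The formal charges on N4 and N1 are gone on the right.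

The geometries, the harmonic frequencies and the energies all come from one level, B3LYP-D3(BJ)/def2-SVP in the gas phase; in this class two molecules become one; each reaction energy is the difference between the separate, relaxed molecules of the two sides: what the product side has, less what the reactant side has; free energies are for ideal gases at 298.15 K, each species at 1 atm. For this step the calculation gives a reaction energy of -62.6 kcal/mol in electronic energy and of -44.6 kcal/mol in free energy: its correction is +18.0 kcal/mol. Two molecules end as one, so free motion has turned into vibration: the entropy term alone comes to +14.8 kcal/mol; the rest of the correction, +3.2 kcal/mol, is zero-point energy and thermal enthalpy. Whatever the class, over 22,021 computed steps in which two molecules become one, the largest with 28 non-hydrogen atoms, the median of the corrections is +18.1 kcal/mol and four in five fall between +16.1 kcal/mol and +19.7 kcal/mol; without a class to go by, the estimate is the electronic reaction energy plus 18.1 kcal/mol, give or take 2.0 kcal/mol. The margin is too narrow for some kinds of joining, though, whose correction is only about 15 kcal/mol. +17.3 kcal/mol is the median correction of 413 counted steps of this one class; four in five of them lie from +15.5 kcal/mol to +18.9 kcal/mol; this step lies inside that range. On a further step of the class the estimate of the reaction energy in free energy is its electronic reaction energy plus 17.3 kcal/mol, give or take 1.8 kcal/mol, as far as that range reaches from the median; it is the correction's spread that the margin measures: how accurate the reaction energy is at this level is another matter. For this step the count of molecules alone leads to -44.5 kcal/mol, the calculation to -44.6 kcal/mol: a gap of 0.1 kcal/mol, inside the count's margin of 2.0 kcal/mol. By the class's rule the estimate is -62.6 kcal/mol plus 17.3 kcal/mol, or -45.3 kcal/mol: a gap of 0.7 kcal/mol to the computed -44.6 kcal/mol, inside that rule's margin of 1.8 kcal/mol; the nearer estimate is the coarser one.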